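`O=[N+]([O-])c1cccc([CH2:9][C:3]Cl)c1`

Take the bonds that have to be made and broken, H9-C3 and H9-C9, and read them off the reaction as drawn: `O=[N+]([O-])c1cccc([CH2:9][C:3]Cl)c1>>O=[N+]([O-])c1cccc(/[CH:9]=[CH:3]/Cl)c1`. The step drawn here, read from left to right, is a 1,2-shift of hydrogen in a singlet carbene.

What are you looking at on the left? You see a benzene ring with two substituents, and one ring carbon stands between them. One substituent is the nitro group, drawn with a positive charge on nitrogen and a negative charge on one of its two oxygens. The other is a side chain of two carbons. Which of these carbons is attached to the ring? That is C9, a methylene carbon: it carries H9, a second hydrogen, the ring carbon and C3. Now go one atom out along the chain. C3 is the carbene carbon, with two bonds as drawn, one to C9 and one to chlorine, and it carries no hydrogen at all.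

Where does H9 go? You can follow it from C9 to the neighbouring C3: H9-C9 breaks and H9-C3 forms. The second hydrogen stays on C9, and the chlorine stays on C3. The benzene ring and the nitro group keep all their bonds as drawn.

And what is new on the right? C9-C3 rises to a double bond. C9 now bears the ring and one hydrogen, and C3 bears the chlorine and the former H9. As drawn, the ring and the chlorine stand trans across that double bond.

B3LYP-D3(BJ)/def2-SVP, gas phase, for energies, geometries and harmonic frequencies alike; in this class one molecule passes through the saddle point, and both barriers count from the reactant at its lowest located minimum. Vibrations keep half a quantum each even at absolute zero: the zero-point energy; its change on the way to the saddle point goes into the barrier. The barrier goes from 9.2 kcal/mol in electronic energy to 7.3 kcal/mol with zero-point energy: by -1.9 kcal/mol. 117 reactions of the class are counted: their median correction is -2.0 kcal/mol, and four of five run from -2.6 kcal/mol to -1.6 kcal/mol. A margin of 0.6 kcal/mol around the electronic barrier less 2.0 kcal/mol took in at least four in five of these reactions: keep it for a further reaction. Here: 9.2 kcal/mol less 2.0 kcal/mol leaves 7.2 kcal/mol, against 7.3 kcal/mol computed: 0.1 kcal/mol apart, inside the margin.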